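The reactant end of the path holds two separate partners, and the whole step as drawn is `CC/[CH:6]=[N+:1](/C)[CH2-:8].C1CC1[C:5]#[CH:4]>>CC[C@H:6]1[N:1](C)[CH2:8][C:5](C2CC2)=[CH:4]1`. In the first partner, N1 carries a methyl group and a positive formal charge. It is joined by a double bond to C6, which bears an ethyl group and a hydrogen, and by a single bond to C8, a methylene end with a negative formal charge. In the second partner, C5 and C4 are joined by a triple bond; C5 bears a cyclopropyl group and C4 a hydrogen.

The step drawn here, read from left to right, is a 1,3-dipolar cycloaddition of an azomethine ylide to an alkyne.

Two bonds form, C6-C4 and C8-C5, and they close a ring of five atoms: N1, C6, C4, C5 and C8. C6-N1 drops to a single bond. C4-C5, a triple bond in the second partner, stands as a double bond in the ring. In the drawn product, N1 and C8 carry no formal charge, N1 keeps its methyl group, C6 keeps its ethyl group and C5 keeps its cyclopropyl group. The structures leave three things open: where on the path the transition state lies, how high it stands, and whether the two new bonds change together or one after the other.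

For the energies that follow, the level is B3LYP-D3(BJ)/def2-SVP in the gas phase, the energies are given in electronic energy and a barrier is counted from the complex of the two partners, unless something else is named. For the bonds, the bond orders are of Wiberg's kind, in the IAO basis and the charges are IAO charges.

Where does the transition state lie? The transition state is reached at 27% of the stretch of the path in which the bonds change. The atoms to look at there are C6 and C4 on one side, C8 and C5 on the other. Once 27% of the stretch of the path in which the bonds change lies behind, the electronic energy at B3LYP-D3(BJ)/def2-SVP in the gas phase has come to 4.6 kcal/mol above the complex of the two partners; C6-C4 measures 2.49 Å (bond order 0.21), C8-C5 measures 2.53 Å (0.20).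

How high is this saddle point? The climb comes out as a barrier of 4.6 kcal/mol in electronic energy above the complex of the two partners at B3LYP-D3(BJ)/def2-SVP in the gas phase. Beside it stands a barrier of 5.9 kcal/mol in electronic energy above the complex of the two partners at ωB97M-V/def2-TZVP//B3LYP-D3(BJ)/def2-SVP in the gas phase.

How far have the two new bonds moved at this saddle point? At the transition state the two forming bonds stand, on average, at 19% of their change in bond order; under 40% counts as early and over 60% as late, so it is early; the per cent of the stretch measures something else, the place on the way. Which of the two has come further there? At the transition state, C6-C4 and C8-C5 are about equally far along.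

Do C6-C4 and C8-C5 change together or one after the other? Along the path C6-C4 and C8-C5 change together. In numbers, C6-C4 has made half of its change by 50% of the stretch of the path in which the bonds change, and C8-C5 has made half of its change by 51% of that stretch. The path has a single stage.

C6-C4 and C8-C5 remain the bonds to look at on the way down. Once 98% of the stretch of the path in which the bonds change lies behind, the electronic energy at B3LYP-D3(BJ)/def2-SVP in the gas phase has come to 60.5 kcal/mol below the complex of the two partners; C6-C4 measures 1.63 Å (bond order 0.95), C8-C5 measures 1.58 Å (0.96).

From the point at 98% of that stretch the energy has 18.0 kcal/mol yet to fall to the minimum at the product end of the path. The calculation gives a reaction energy that comes to -78.5 kcal/mol in electronic energy between the minima at the two ends of the path at B3LYP-D3(BJ)/def2-SVP in the gas phase.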